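Question: which bonds change in the step `CC1(C)C(=O)[CH:5]=[CH:1][N:8]1O>>CC1(C)C(=O)[C@@H:5]2[CH-:1][N@+:8]12O`, and what does the calculation give for its barrier? A carbon-nitrogen bond forms and a carbon-carbon double bond becomes a single bond: this step and the other members of its class, steps that start from one molecule, taken from a public data set and computed anew, share this pattern of bonds. For the class it counts which bonds change and which of them share an atom, nothing else in the molecule; no member has more than 10 non-hydrogen atoms.

N8-C5 has to form, and C1-C5 drops to a single bond. The reactant is a neutral five-membered ring made of N8, C1, C5, a carbonyl carbon and a carbon bearing two methyl groups. N8 is joined to C1 and to the methyl-bearing carbon, and it carries a hydroxyl group. C1 and C5 each bear one hydrogen and share the ring's double bond. C5 is bonded to the carbonyl carbon, which is bonded in turn to the methyl-bearing carbon. Between N8 and C5, the ring has C1 as its one atom on one side, and the carbonyl carbon and the methyl-bearing carbon as its two atoms on the other.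

In the product, the new bond joins N8 to C5 and gives a bicyclic skeleton: a three-membered ring of N8, C1 and C5 shares that bond with a four-membered ring of N8, C5, the carbonyl carbon and the methyl-bearing carbon. N8 now bears four bonds, to C1, C5, the methyl-bearing carbon and the hydroxyl oxygen, and a formal positive charge. C1 bears its one hydrogen and a formal negative charge. C5 and N8 are drawn as stereocentres.

The two barriers are taken from the minimum at the reactant end of the path; one level serves throughout, B3LYP-D3(BJ)/def2-SVP, for geometries and harmonic frequencies too; free energies are for an ideal gas at 1 atm, 298.15 K; in this class one molecule passes through the saddle point. To the electronic barrier are added the changes in zero-point energy and thermal enthalpy and the entropy term, which is minus the temperature times the change in entropy. For this step the calculation gives 98.1 kcal/mol in electronic energy and 95.4 kcal/mol in free energy: its correction is -2.7 kcal/mol. Counted over 77 of the class's steps, the correction has a median of -1.3 kcal/mol; the middle four fifths reach from -2.6 kcal/mol to 0.0 kcal/mol; the step told here lies under that range. For a further step of the class: its electronic barrier less 1.3 kcal/mol, margin 1.3 kcal/mol: enough in at least four of five counted steps. What the median correction gives here, 96.8 kcal/mol, misses the computed 95.4 kcal/mol by 1.4 kcal/mol: outside the margin.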